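A: The forecaster's first thought went to this drawing: `C(C)(=CC(C/C(C)=C/C[C@H]1COC([C:1]1=[CH2:2])=O)=O)C.C[N:6]([CH2:9])C>>C1OC(=O)[C:1]([C@H]1C/C=C(/CC(=O)C=C(C)C)C)[CH2:2][CH2:9][N:6](C)C`

The change drawn is an attack of a carbon radical at the methylene end of an alkene that bears a carbonyl group.

B: Which bonds are in play?

A: C2 is the methylene end of the ring alkene. C9 is the radical carbon, bonded to N6. C2-C9 forms, and C2-C1 drops to a single bond.

B: What did the forecaster make of the two partners?

A: The forecaster reasoned that the nitrogen lone pair should make the radical strongly nucleophilic. It expected the lactone carbonyl to make the alkene electron-poor, so that the polar match would be excellent. It also expected attack at the unsubstituted terminus to meet little resistance.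

B: And the height of the barrier?

A: The forecaster thought such a matched addition should have a very small electronic barrier. It reasoned that climbing out of the initial association would add slightly to that figure. It expected the lost entropy of an oriented transition state to add some further free energy.

B: What did it picture for the geometry?

A: The forecaster reasoned that a strong new carbon-carbon bond and a delocalised radical would release plenty of energy. It concluded that this release and the low barrier should give an early transition state with a long forming bond.

B: Now the calculated structures. What do the two existing bonds look like?

A: The reactants have C2-C1 measuring 1.33 Å at the path's start and an N6-C9 distance of 1.38 Å at the reactant end. The saddle point shows C2-C1 at 1.35 Å at the saddle and an N6-C9 distance of 1.36 Å in the transition structure. The product has C2-C1 of length 1.48 Å at the path's product end and an N6-C9 distance of 1.44 Å at the product end of the path.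

B: And the forming bond?

A: The saddle point has C2-C9 measuring 2.51 Å in the transition state. The guess of 2.38 Å for C2-C9 was 0.13 Å too short. The product shows C2-C9 at 1.56 Å at the product end of the path.

B: What about the energies?

A: Values are gas-phase free energy (298 K, 1 atm, low modes after Grimme), measured from the partners' complex. Both energies and geometries come from OrbMol v2, a neural network potential. For the step as a whole the calculation shows a reaction energy of -16.6 kcal/mol, from one end of the path to the other. The addition faces a 3.5 kcal/mol barrier. The blind guess of 6.0 kcal/mol for the barrier ended up 2.5 kcal/mol too high. The barrier counts from a single arrangement and conformer of the partners, and a lower one is not ruled out. The potential imitates ωB97M-V with def2-TZVPD.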